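Question: for the cycloaddition `Cl[C:3]([CH:5]=[CH2:4])=[CH2:9].C[C:6]1=[CH:8]CCC1=O>>C[C@:6]12C(=O)CC[C@H:8]1[CH2:9][C:3](Cl)=[CH:5][CH2:4]2`, how high is the barrier at each of three levels of theory, and by how much does each of the other two differ from the level of the geometry?

Start with the structures as drawn. The diene `[CH2:4]=[CH:5][C:3](=[CH2:9])Cl` is a chain of four carbons, C4, C5, C3 and C9. Its two ends, C4 and C9, are methylene groups. The chlorine sits on the inner carbon C3, next to C9, while C5 bears only hydrogen. The partner `C[C:6]1=[CH:8]CCC1=O` is a five-membered ring with a ketone. Its ring double bond is C6-C8. C6 bears a methyl group and stands next to the carbonyl carbon; C8 bears a hydrogen and is joined to a ring methylene.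

Two bonds form: C4-C6 is a new bond and C9-C8 is a new bond. C4-C5 drops to a single bond, C3-C9 drops to a single bond, and C6-C8 drops to a single bond. C5-C3 rises to a double bond. The product `C[C@@:6]12[CH2:4][CH:5]=[C:3](Cl)[CH2:9][C@@H:8]1CCC2=O` is bicyclic, with C6 and C8 shared by both rings and with the chlorine on the new double bond. C6 becomes a quaternary carbon.

At the saddle point the reacting atoms form a ring of six atoms, and the approach is endo. The saddle point and the minima on both sides were optimised at B3LYP-D3(BJ)/def2-SVP in the gas phase; every other level is a single point on those geometries.

What is open? How high is the barrier at the geometry's own level? What do the other two levels give? Which way does each shift go, and by how much?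

As for the convention, barriers are counted from the separated molecules; unless something else is named they are given in electronic energy, in the gas phase, at B3LYP-D3(BJ)/def2-SVP. For the climb, the barrier in electronic energy above the separated molecules in the gas phase, always with the saddle point and the minima on both sides as optimised at B3LYP-D3(BJ)/def2-SVP, comes to 13.8 kcal/mol at B3LYP-D3(BJ)/def2-SVP, 20.3 kcal/mol at M06-2X/def2-TZVP and 19.5 kcal/mol at ωB97X-D/6-311+G(d,p).

What does the step release? The geometry's own level yields a reaction energy in electronic energy between the separate, relaxed molecules of the two sides at B3LYP-D3(BJ)/def2-SVP in the gas phase that comes to -39.3 kcal/mol. Next comes a reaction energy in electronic energy between the separate, relaxed molecules of the two sides at M06-2X/def2-TZVP//B3LYP-D3(BJ)/def2-SVP in the gas phase that comes to -38.7 kcal/mol. The third level has a reaction energy in electronic energy between the separate, relaxed molecules of the two sides at ωB97X-D/6-311+G(d,p)//B3LYP-D3(BJ)/def2-SVP in the gas phase that comes to -43.0 kcal/mol.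

Now the shifts in the barrier, in the same order of levels. Set against B3LYP-D3(BJ)/def2-SVP, M06-2X/def2-TZVP//B3LYP-D3(BJ)/def2-SVP raises the barrier, counted from the separated molecules, by 6.6 kcal/mol, both in electronic energy in the gas phase. Set against B3LYP-D3(BJ)/def2-SVP, ωB97X-D/6-311+G(d,p)//B3LYP-D3(BJ)/def2-SVP raises the barrier, counted from the separated molecules, by 5.8 kcal/mol, both in electronic energy in the gas phase.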